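`CC[C:7](C(=O)OC)=[N+:8]=[N-:9].CS[C:4]#[CH:2]`

The question is which quantity changes from member to member along with the barrier when the group on C4 is varied across six members of one ring closure.

The bonds change in a ring of five atoms, C7, N8, N9, C4 and C2, here in the reaction of the methylthio member: `CC[C:7](C(=O)OC)=[N+:8]=[N-:9].CS[C:4]#[CH:2]>>CC[C@:7]1(C(=O)OC)[N:8]=[N:9][C:4](SC)=[CH:2]1`. One partner is the same in all six members, `CC[C:7](=[N+:8]=[N-:9])C(=O)OC`, and it brings C7, N8 and N9 as a chain of three atoms joined by double bonds as drawn. The other partner brings C2 and C4 as a triple bond, with a hydrogen on C2 and the varied group on C4. Two bonds form in every member, C7-C2 and N9-C4, and these two close the ring. As drawn, C7-N8 drops to a single bond, and C2-C4 goes from a triple bond to a double bond. In the product, `CC[C@@:7]1(C(=O)OC)[CH:2]=[C:4](SC)[N:9]=[N:8]1`, C7 is a ring carbon bearing an ethyl group and the ester group, and N8 and N9 are joined by a double bond. Every product keeps its varied group on C4, the ring atom between N9 and C2.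

What differs is the group on C4, and that group sits directly on a reacting atom, the one that takes up the bond to N9. Read by the atom bound to C4, the members fall into three groups. Carbon stands there in the methyl member, `C#CC`, and in the hydroxymethyl member, `C#CCO`. Sulfur stands there in the methylthio member, `C#CSC`, and oxygen in the methoxy member, `C#COC`, each bearing a methyl group. A halogen stands there in the chloro member, `C#CCl`, and in the bromo member, `C#CBr`. The reacting atoms are the same five in all six members.

How high is the barrier in each member? For the energies, the setting, unless another is named: electronic energy, ωB97M-V/def2-TZVP//B3LYP-D3(BJ)/def2-SVP, the gas phase, with a barrier measured from the separated molecules. In the calculation, the lowest barrier in electronic energy above the separated molecules at ωB97M-V/def2-TZVP//B3LYP-D3(BJ)/def2-SVP in the gas phase in the series is 14.1 kcal/mol, for the methylthio member. The highest barriers in electronic energy above the separated molecules at ωB97M-V/def2-TZVP//B3LYP-D3(BJ)/def2-SVP in the gas phase in the series are about the same: 18.1 kcal/mol for the methyl member and 18.1 kcal/mol for the methoxy member. Three members remain, and the calculation assigns a barrier of 17.0 kcal/mol in electronic energy above the separated molecules at ωB97M-V/def2-TZVP//B3LYP-D3(BJ)/def2-SVP in the gas phase for the chloro member. The barrier in electronic energy above the separated molecules at ωB97M-V/def2-TZVP//B3LYP-D3(BJ)/def2-SVP in the gas phase for the hydroxymethyl member, 15.5 kcal/mol, and that for the bromo member, 16.3 kcal/mol, are about the same. The six members span a range of 4.0 kcal/mol between the lowest and the highest value of the barrier in electronic energy above the separated molecules at ωB97M-V/def2-TZVP//B3LYP-D3(BJ)/def2-SVP in the gas phase in the series.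

How far have the two forming bonds come at the transition state? For this and for all that comes next, the charges are IAO charges and the bond orders are of Wiberg's kind, in the IAO basis, at B3LYP-D3(BJ)/def2-SVP. The transition state is early in all six members. With sulfur on C4, C7-C2 has covered 33% of the way to its product bond order at the transition state of the methylthio member, and N9-C4 has covered 23% of the way to its product bond order. With carbon on C4, C7-C2 has covered 31% of the way to its product bond order at the transition state of the methyl member, and N9-C4 has covered 25% of the way to its product bond order. With a halogen on C4, C7-C2 has covered 28% of the way to its product bond order at the transition state of the chloro member, and N9-C4 has covered 23% of the way to its product bond order. With oxygen on C4, C7-C2 has covered 29% of the way to its product bond order at the transition state of the methoxy member, and N9-C4 has covered 22% of the way to its product bond order.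

Does the reaction energy go along with the barrier here? In rising order of the reaction energy in electronic energy between the separate, relaxed molecules of the two sides at ωB97M-V/def2-TZVP//B3LYP-D3(BJ)/def2-SVP in the gas phase: the methoxy member, -58.1 kcal/mol; the chloro member, -53.9 kcal/mol, and the bromo member, -53.0 kcal/mol, about the same; the hydroxymethyl member, -50.7 kcal/mol; the methylthio member, -48.8 kcal/mol, and the methyl member, -48.6 kcal/mol, about the same. Among the six members, in eight of the eleven pairs that differ in both, the lower barrier in electronic energy above the separated molecules at ωB97M-V/def2-TZVP//B3LYP-D3(BJ)/def2-SVP in the gas phase goes with the higher reaction energy between the separate, relaxed molecules of the two sides, in the other three with the lower: the two do not go one way together; in one further pair the barrier differs though the reaction energy does not.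

Next comes the charge on C2, the carbon that carries the hydrogen. The calculation places -0.27 e on C2 at the transition state of the methylthio member, -0.25 e on C2 at the transition state of the methyl member and -0.25 e on C2 at the transition state of the chloro member. The remaining three members carry -0.24 e on C2 at the transition state of the hydroxymethyl member, -0.24 e on C2 at the transition state of the bromo member and -0.32 e on C2 at the transition state of the methoxy member. Among the six members, in four of the six pairs that differ in both, the lower barrier in electronic energy above the separated molecules at ωB97M-V/def2-TZVP//B3LYP-D3(BJ)/def2-SVP in the gas phase goes with the less negative charge on C2 at the transition state, in the other two with the more negative: the two do not go one way together; in six further pairs the barrier differs though that charge does not.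

Now the charge on C4, the carbon that carries the varied group. In rising order of the charge on C4 at the transition state: the methylthio member, -0.24 e; the bromo member, -0.20 e; the chloro member, -0.13 e; the hydroxymethyl member, -0.07 e; the methyl member, -0.04 e; the methoxy member, 0.11 e. Among the six members, in eleven of the twelve pairs that differ in both, the lower barrier in electronic energy above the separated molecules at ωB97M-V/def2-TZVP//B3LYP-D3(BJ)/def2-SVP in the gas phase goes with the more negative charge on C4 at the transition state, in the other one with the more positive.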